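The forecaster thought at once of a dipole adding across an alkene to close an isoxazolidine ring. The structures show what has to happen. Partner A is `[CH2:1]=[N+:9]([O-:6])CC`, which bears C1, O6 and N9, and partner B is `[CH2:7]=[C:5](C)[N+](=O)[O-]`, which bears C5 and C7. In the product, `CC[N:9]1[CH2:1][CH2:7][C@@:5](C)([N+](=O)[O-])[O:6]1`, C1 is joined to C7 and O6 to C5, so a ring of five atoms closes. C7 is a methylene end, while C5 carries a methyl group and a nitro group. C1 is the methylene carbon of partner A, and N9 carries the ethyl group.

The forecaster reasoned that the nitro group would make C7 the most electrophilic end of the alkene. It mistook C1 for the nucleophilic end of the dipole, which in a nitrone is the oxygen, and so reasoned that C1 would engage this open methylene carbon readily. The bond from O6 to C5 was expected to trail, since the forecaster pictured C5 as a carbon that is awkward to reach under its two substituents. From this the forecaster inferred a compact C1-C7 distance at the saddle point, and it expected a clearly longer O6-C5 distance. The forecaster argued that making two sigma bonds and a ring from a dipole and an activated alkene should release much energy, so that the transition state should come early on the path. On the barrier, the forecaster assumed that a nitroalkene would ease the addition, and it thought that building a quaternary centre at C5 would cost something in return.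

The geometry comes before any energy. The reacting atoms form a ring of five atoms at the saddle point, in the exo arrangement, and the optimised structure has a single imaginary frequency of 386i cm-1. The carbon-carbon contact is the place to start, and the saddle point shows C1-C7 measuring 2.07 Å at the transition state. On this length, the forecast of 2.12 Å for C1-C7 came out 0.05 Å too long, which counts as a hit. For scale, the same pair of atoms ends with C1-C7 measuring 1.53 Å at the product end of the path. The carbon-oxygen contact is next, and the calculation finds O6-C5 measuring 2.24 Å at the transition state. The forecast of 2.42 Å for O6-C5 came out 0.18 Å too long. The optimised ring has O6-C5 measuring 1.38 Å at the product end of the path.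

Lengths say where the atoms stand; bond orders say what has become of the bonding. A word on definitions: by bond order is meant the Wiberg bond order in the IAO basis, by charge the IAO charge, at B3LYP-D3(BJ)/def2-SVP. Between the two new bonds, the bond order of C1-C7 at the transition state, 0.45, is larger than that of O6-C5, 0.26. The motion across the saddle point can be divided between them as well: of the stretching of the two forming bonds in the imaginary mode, C1-C7 makes up 80%. Within partner A the saddle point has a C1-N9 bond order of 1.34 at the transition state and an N9-O6 bond order of 1.27, and within partner B it has a C7-C5 bond order of 1.46. Expressed as progress, C1-C7 has made 45% of its change in bond order, while O6-C5 has made 24% of its change in bond order. As a measure for both, on average the two forming bonds stand at 34% of their change in bond order. Regarding the position of the saddle point on the path, the blind forecast that the transition state would be early holds: the transition state is early.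

The energies remain. Their convention is this: barriers are counted from the complex of the two partners; unless something else is named they are given in enthalpy, in the gas phase, at ωB97M-V/def2-TZVP//B3LYP-D3(BJ)/def2-SVP. Between its two ends the path shows a reaction energy of -30.6 kcal/mol in enthalpy between the minima at the two ends of the path at ωB97M-V/def2-TZVP//B3LYP-D3(BJ)/def2-SVP in the gas phase. The price of bringing the two molecules into the shape of the saddle point can be split by partner: the 13.9 kcal/mol of electronic energy to distort partner A, the 10.0 kcal/mol of electronic energy to distort partner B and the electronic interaction energy of -22.0 kcal/mol between them add up to the barrier of 1.9 kcal/mol in electronic energy above the separated molecules at B3LYP-D3(BJ)/def2-SVP in the gas phase. The climb itself comes out as a 13.3 kcal/mol barrier in enthalpy above the complex of the two partners at ωB97M-V/def2-TZVP//B3LYP-D3(BJ)/def2-SVP in the gas phase. For this quantity, the blind forecast of 12.0 kcal/mol for the barrier in enthalpy above the complex of the two partners at ωB97M-V/def2-TZVP//B3LYP-D3(BJ)/def2-SVP in the gas phase came out 1.3 kcal/mol too low, which counts as a hit.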